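`Fc1ccccc1C1([S@H+:4][SiH2-:5])CC1`

The bonds at stake are Si5-H4 and S4-H4: in `Fc1ccccc1C1([S@H+:4][SiH2-:5])CC1>>Fc1ccccc1C1([S:4][SiH3:5])CC1`, Si5-H4 forms and S4-H4 breaks. The step drawn here, read from left to right, is a shift of a hydrogen from sulfur to silicon in the Lewis adduct of a silylene with a single thiol molecule, the second half of the insertion into the S-H bond, computed in the gas phase.

What surrounds the reacting atoms? S4 carries a formal positive charge and is bonded to H4, to Si5 and to a carbon of a three-membered ring. That ring carbon also bears a fluorophenyl group, with the fluorine on the position next to the point of attachment. Si5 carries a formal negative charge and two hydrogens besides its bond to S4. H4 has to pass between these two neighbouring atoms. On the product side both formal charges are gone and Si5 holds three hydrogens.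

How does the saddle point share H4 between S4 and Si5? The optimised structure has Si5-H4 at 1.66 Å and S4-H4 at 1.62 Å at the transition state. The two ends of the path frame these distances, with S4-H4 measuring 1.35 Å at the reactant end of the path and Si5-H4 measuring 1.49 Å at the product end of the path.

Next comes the bonding. Charges are IAO charges and bond orders are Wiberg bond orders in the IAO basis, at B3LYP-D3(BJ)/def2-SVP. Which of the two bonds has come further? The saddle point carries an Si5-H4 bond order of 0.54 at the transition state and an S4-H4 bond order of 0.43. At the transition state, Si5-H4 and S4-H4 are about equally far along, and on average the two forming and breaking bonds stand at 57% of their change in bond order at the transition state.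

Where between reactant and product does this structure lie, and does anything else happen along the way? The saddle point is central, and the path has a single stage.

What becomes of the opposite formal charges on the two neighbours by this point? The calculation places -0.06 e on Si5 at the reactant end of the path and then 0.18 e on Si5 at the transition state. The sulfur partner holds 0.23 e on S4 at the reactant end of the path and then -0.01 e on S4 at the transition state.

How high is the pass? Unless something else is named, an energy here is an electronic energy at ωB97M-V/def2-TZVP on geometries from B3LYP-D3(BJ)/def2-SVP in the gas phase and a barrier is counted from the reactant at its lowest located minimum. The climb to the saddle point comes out as a 20.9 kcal/mol barrier at ωB97M-V/def2-TZVP//B3LYP-D3(BJ)/def2-SVP in the gas phase, in electronic energy, above the reactant at its lowest located minimum.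

What does a polar continuum do to this climb? In the calculation, the barrier, counted from the reactant at its lowest located minimum, rises by 3.3 kcal/mol on the way from the gas phase into the SMD (solvation model based on density) continuum model of acetonitrile, at B3LYP-D3(BJ)/def2-SVP, in electronic energy.

And where does the step end? The path closes with a -44.4 kcal/mol reaction energy at ωB97M-V/def2-TZVP//B3LYP-D3(BJ)/def2-SVP in the gas phase, in electronic energy, between the reactant and the product, each at its lowest located minimum.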